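Student: How high is the barrier for this step, what does its transition state look like, and how close did a forecast made from the structures alone come?

Tutor: Begin with what the forecaster could see, and what it could not. It saw the structures, the bonds that change, the level, the medium and what was asked. It saw no number from the calculation: no energy, no length, no bond order. You can stand in the same place, so let us read the step as drawn: `C[c:7]1[n:3][n:9](-c2ccncc2)[c:5](=O)[o:8]1>>C[C:7]#[N+:3][N-:9]c1ccncc1.O=[C:5]=[O:8]`.

As drawn, from left to right, this step is a loss of carbon dioxide from a 1,3,4-oxadiazol-2(3H)-one to a nitrile imine.

Take the left side atom by atom. The reactant holds a five-membered ring. Its atoms, in order, are C7, N3, N9, C5 and O8. C7 carries the methyl group, N9 carries the pyridyl ring, and C5 carries the exocyclic oxygen. On the right side C5 stands between two oxygens in carbon dioxide, and O8 is one of them. C7, N3 and N9 remain joined as an open chain, with the methyl group at one end and the pyridyl ring at the other. So C7-O8 breaks, N9-C5 breaks, and the ring is gone.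

Now follow the forecaster's reasoning. The forecaster reasoned that a delocalized ring would be traded for a high-energy dipole. It expected that trade to be electronically costly. From that cost the forecaster guessed a figure for the barrier.

The forecaster reasoned that the two bonds would not stretch equally. Stretching C7-O8 should build nitrilium character at C7, with support from the methyl group and N3. The forecaster thought that the O8-C5-N9 fragment should then keep a delocalized negative charge over the two oxygens and N9, but it was mistaken to include N9: resonance in a carbamate anion shares the charge only between the oxygens. Stretching N9-C5 should instead leave an acylium-like C5, which the forecaster judged much less comfortable. The forecaster concluded that C7-O8 would be clearly longer than N9-C5 at the transition state. It guessed a length for each of them.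

The forecaster reasoned that the products would lie above the reactant in electronic energy. The forecaster thought that this would pull the transition state toward the products. The forecaster argued that the N9-C5 stretch would stay moderate and that the carbon dioxide fragment would be only partly linearized. The forecaster concluded that the transition state would be central.

Now the calculation takes over, and energies come before geometry. What follows is electronic energy with zero-point energy at M06-2X/def2-TZVP on geometries from B3LYP-D3(BJ)/def2-SVP in the gas phase wherever nothing else is named, with each barrier counted from the minimum at the reactant end of the path. For the step as a whole the calculation gives a 35.7 kcal/mol reaction energy in electronic energy with zero-point energy between the minima at the two ends of the path at M06-2X/def2-TZVP//B3LYP-D3(BJ)/def2-SVP in the gas phase. The computed path then presents a 54.8 kcal/mol barrier in electronic energy with zero-point energy above the minimum at the reactant end of the path at M06-2X/def2-TZVP//B3LYP-D3(BJ)/def2-SVP in the gas phase. The blind forecast of 37.0 kcal/mol for the barrier in electronic energy with zero-point energy above the minimum at the reactant end of the path at M06-2X/def2-TZVP//B3LYP-D3(BJ)/def2-SVP in the gas phase came out 17.8 kcal/mol too low. The path has a single stage.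

Turn to the geometry. The optimised structures have C7-O8 at 1.36 Å at the reactant end of the path and C7-O8 at 2.27 Å at the transition state. The forecast of 2.10 Å for C7-O8 came out 0.17 Å too short. The other breaking bond appears with N9-C5 at 1.39 Å at the reactant end of the path and N9-C5 at 1.78 Å at the transition state. The forecast of 1.75 Å for N9-C5 came out 0.03 Å too short, which counts as a hit.

Lengths alone leave open how much of each bond is gone, and bond orders speak to that. Bond orders are Wiberg bond orders in the IAO basis and charges are IAO charges, at B3LYP-D3(BJ)/def2-SVP. The computed structure has a bond order of 2.24 for C7-N3 at the transition state and a bond order of 1.61 for C5-O8. For the breaking bonds themselves, the bond order of N9-C5 at the transition state, 0.51, is larger than that of C7-O8, 0.16. How far has each of them come? C7-O8 has covered 85% of the way to its product bond order at the transition state, and N9-C5 has covered 55% of the way to its product bond order. On average the two breaking bonds stand at 70% of their change in bond order. The blind forecast that the transition state would be central does not hold: this is a late transition state.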